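The forecaster had before it the two drawn structures, the list of bonds that change, and the level and medium of the calculation to come. It had no energy, no geometry and no bond order. The reactant is `[H]/N=[C:4](\N)[NH:1][C:7](N)=[O:9]` and the product is `[H]/N=[C:4](\N)[O:9]/[C:7](N)=[N:1]/[H]`. In the reactant, the carbon C4 bears an imino nitrogen and an amino group and is attached to N1, the nitrogen that links it to the carbonyl carbon C7. In the product the same carbon is attached to O9. The drawn structures therefore require four things. C4-O9 forms. N1-C4 breaks. N1-C7 rises to a double bond. C7-O9 drops to a single bond. The hydrogen on N1 stays where it is. The four reacting atoms C4, N1, C7 and O9 close a ring of four atoms at the transition state.

From this the forecaster reasoned toward a picture of the saddle point. It pictured C4 sliding across the unit made of N1, C7 and O9, and it thought that C4 would be partly bonded to both heteroatoms on the way. The forecaster argued that a small ring of this kind should offer the migrating carbon only poor overlap with its two partners, so that the barrier should be high. It held that the nitrogen groups on C4 could support positive character on the migrating centre, and it held that the lone pair on O9 could serve as an internal nucleophile. The forecaster judged that neither help would remove the cost of the four-membered arrangement, and its guess for the barrier was set on that balance. On the position of the saddle point, the forecaster reasoned that trading the carbon-oxygen double bond for a carbon-nitrogen double bond should leave the product above the reactant. It concluded that the transition state would therefore lie toward the product side. For the geometry it expected the new bond to oxygen to be already rather short, and it expected the breaking bond to nitrogen to be somewhat longer than that.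

The geometry comes before the energy. At the saddle point the calculation gives lengths of 1.82 Å for C4-O9 and 1.89 Å for N1-C4 at the transition state. For reference, the calculation gives N1-C4 measuring 1.41 Å at the reactant end of the path, and it gives C4-O9 measuring 1.39 Å at the product end of the path. On the course of the reaction, the path runs in one stage.

How far each bond has changed is a matter of bond orders, and here bond orders are Wiberg bond orders in the IAO basis and charges are IAO charges, at B3LYP-D3(BJ)/def2-SVP. The calculation gives a C4-O9 bond order of 0.43 at the transition state and an N1-C4 bond order of 0.42. The two bonds within the urea part show an N1-C7 bond order of 1.41 and a C7-O9 bond order of 1.29. In terms of progress, C4-O9 has made 45% of its change in bond order, and N1-C4 has made 59% of its change in bond order. For the pair as a whole, on average the two forming and breaking bonds stand at 52% of their change in bond order. The charges speak to the question of positive character on the migrating carbon: the calculation gives C4 with a charge of 0.36 e at the reactant end of the path and C4 with a charge of 0.44 e at the transition state.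

The energies need a convention: the level is ωB97M-V/def2-TZVP//B3LYP-D3(BJ)/def2-SVP in the gas phase and the energies are given in electronic energy, unless something else is named; a barrier is counted from the minimum at the reactant end of the path. For the climb the calculation gives a 64.5 kcal/mol barrier in electronic energy above the minimum at the reactant end of the path at ωB97M-V/def2-TZVP//B3LYP-D3(BJ)/def2-SVP in the gas phase. For the step from end to end it gives a reaction energy of 25.9 kcal/mol in electronic energy between the minima at the two ends of the path at ωB97M-V/def2-TZVP//B3LYP-D3(BJ)/def2-SVP in the gas phase.

The verdicts can now be taken item by item. On the bond to oxygen, the blind forecast of 1.85 Å for C4-O9 at the transition state came out 0.03 Å too long, which counts as a hit. On the bond to nitrogen, the forecast of 1.95 Å for N1-C4 came out 0.06 Å too long, which counts as a hit. On the position along the path, the blind forecast that the transition state would be late does not hold: the transition state is central. On the energy, the blind forecast of 47.0 kcal/mol for the barrier in electronic energy above the minimum at the reactant end of the path at ωB97M-V/def2-TZVP//B3LYP-D3(BJ)/def2-SVP in the gas phase came out 17.5 kcal/mol too low.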